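Two bonds have to be made in `CC[C:8]#[N+:7][S-:3].C[C:6](C)=[CH:4]CC#N>>CC[C:8]1=[N:7][S:3][C:6](C)(C)[C@H:4]1CC#N`: C8-C4 and S3-C6. The three-atom unit C8, N7, S3 brings both of its ends to the alkene, with C8 going onto C4 and S3 going onto C6. C4-C6 drops to a single bond, and C8-N7, drawn triple in the starting material, is drawn double in the product. The product carries a five-membered ring. C4 keeps the methylene arm with the cyano group, C6 keeps its two methyl groups, and C8 keeps its ethyl group. As drawn, from left to right, this step is a 1,3-dipolar cycloaddition of a nitrile sulfide to an alkene.

A synthetic chemist wants one number for how hard a step is, and a saddle point offers several. How high is the climb in plain electronic energy? What do zero-point energy and enthalpy do to it? How far does free energy move it, and does the handling of the low modes matter? What about the standard state?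

First the bookkeeping: barriers are counted from the separated molecules; unless something else is named they are given in electronic energy, in the gas phase, at ωB97M-V/def2-TZVP//B3LYP-D3(BJ)/def2-SVP. The calculation finds a barrier in electronic energy above the separated molecules at ωB97M-V/def2-TZVP//B3LYP-D3(BJ)/def2-SVP in the gas phase that comes to 11.6 kcal/mol for this saddle point. Zero-point energy comes in next, with a barrier in electronic energy with zero-point energy above the separated molecules at ωB97M-V/def2-TZVP//B3LYP-D3(BJ)/def2-SVP in the gas phase that comes to 12.5 kcal/mol. Enthalpy is the following stop, and here the step shows a barrier in enthalpy above the separated molecules at ωB97M-V/def2-TZVP//B3LYP-D3(BJ)/def2-SVP in the gas phase that comes to 11.9 kcal/mol. For free energy, the step stands at a barrier in free energy (harmonic, 1 atm) above the separated molecules at ωB97M-V/def2-TZVP//B3LYP-D3(BJ)/def2-SVP in the gas phase that comes to 26.4 kcal/mol. Going from electronic energy to free energy (harmonic, 1 atm) at B3LYP-D3(BJ)/def2-SVP in the gas phase raises the barrier, counted from the separated molecules, by 14.8 kcal/mol. A second treatment of the low modes brings a barrier in free energy (low modes after Grimme, 1 atm) above the separated molecules at ωB97M-V/def2-TZVP//B3LYP-D3(BJ)/def2-SVP in the gas phase that comes to 26.6 kcal/mol.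

For molecules dissolved in a liquid, the standard state of a free energy is the reference concentration, each species counted at unit molarity, at which that free energy is quoted. On that footing the saddle point stands at a barrier in free energy (harmonic, 1 M) above the separated molecules at ωB97M-V/def2-TZVP//B3LYP-D3(BJ)/def2-SVP in the gas phase that comes to 24.5 kcal/mol. The second treatment of the low modes brings a barrier in free energy (low modes after Grimme, 1 M) above the separated molecules at ωB97M-V/def2-TZVP//B3LYP-D3(BJ)/def2-SVP in the gas phase that comes to 24.8 kcal/mol.

Where does the step lead once the ring is closed? The path has a reaction energy of -30.3 kcal/mol in electronic energy between the minima at the two ends of the path at B3LYP-D3(BJ)/def2-SVP in the gas phase. The step has a reaction energy of -38.6 kcal/mol in electronic energy between the minima at the two ends of the path at ωB97M-V/def2-TZVP//B3LYP-D3(BJ)/def2-SVP in the gas phase.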